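How high is the barrier of the step `FC(F)(F)c1cccc([C:8]#[N+:9][CH2-:5])c1.CN(C)[C:3]#[N:7]>>CN(C)[C:3]1=[N:7][CH2:5][N:9]=[C:8]1c1cccc(C(F)(F)F)c1` at each level of theory applied to one set of optimised structures, and what does each change of level do to that barrier?

Two bonds have to form, C8-C3 and C5-N7, and no bond is drawn as breaking. In the molecule on the left, the chain C8, N9, C5 runs from the carbon that carries the aryl ring with its trifluoromethyl group, through the positively charged nitrogen, to the negatively charged methylene end. In the molecule on the right, C3 carries the dimethylamino group and N7 is the terminal nitrogen of the cyano group. C3-N7 is a triple bond there, as is C8-N9 in the chain, and each is drawn as a double bond in the product. C8 and C5 stand at the two ends of the chain, and C3 and N7 at the two ends of the cyano group, so a ring closes. That ring of the product holds five atoms: C3, N7, C5, N9 and C8.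

As drawn, from left to right, this step is a 1,3-dipolar cycloaddition of a nitrile ylide to a cyano group.

What does it cost to bring the two molecules to the saddle point, and how much does that number depend on the level? The saddle point and the minima on both sides were optimised at B3LYP-D3(BJ)/def2-SVP, and each of the other levels is a single point on those structures. The level is B3LYP-D3(BJ)/def2-SVP in the gas phase, the energies are given in electronic energy and a barrier is counted from the separated molecules, unless something else is named.

Two of the other levels share one functional and differ in basis set, and the third has another functional. Take the pair in turn. First, going from B3LYP-D3(BJ)/def2-SVP to M06-2X/6-31G(d)//B3LYP-D3(BJ)/def2-SVP, in electronic energy in the gas phase, moves the barrier, counted from the separated molecules, by 0.6 kcal/mol: the two values count as about the same. Second, going from B3LYP-D3(BJ)/def2-SVP to M06-2X/def2-TZVP//B3LYP-D3(BJ)/def2-SVP, in electronic energy in the gas phase, raises the barrier, counted from the separated molecules, by 3.9 kcal/mol. Then the other functional: going from B3LYP-D3(BJ)/def2-SVP to PBE0-D3(BJ)/def2-SVP//B3LYP-D3(BJ)/def2-SVP, in electronic energy in the gas phase, moves the barrier, counted from the separated molecules, by 0.7 kcal/mol: the two values count as about the same.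

What, then, is the barrier itself at each level, in that same order? With the saddle point and the minima on both sides kept as optimised at B3LYP-D3(BJ)/def2-SVP, the barrier in electronic energy above the separated molecules in the gas phase comes to 4.6 kcal/mol at B3LYP-D3(BJ)/def2-SVP, 5.2 kcal/mol at M06-2X/6-31G(d), 8.5 kcal/mol at M06-2X/def2-TZVP and 3.9 kcal/mol at PBE0-D3(BJ)/def2-SVP.

Where does the product lie relative to the separated reactants? The calculation assigns the step a -68.9 kcal/mol reaction energy at B3LYP-D3(BJ)/def2-SVP in the gas phase, in electronic energy, between the separate, relaxed molecules of the two sides. The first of the pair gives a -75.3 kcal/mol reaction energy at M06-2X/6-31G(d)//B3LYP-D3(BJ)/def2-SVP in the gas phase, in electronic energy, between the separate, relaxed molecules of the two sides. The second of the pair has a -68.2 kcal/mol reaction energy at M06-2X/def2-TZVP//B3LYP-D3(BJ)/def2-SVP in the gas phase, in electronic energy, between the separate, relaxed molecules of the two sides. The level with the other functional closes the series with a -79.1 kcal/mol reaction energy at PBE0-D3(BJ)/def2-SVP//B3LYP-D3(BJ)/def2-SVP in the gas phase, in electronic energy, between the separate, relaxed molecules of the two sides.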